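We begin with what the forecaster could see: the structures, the bonds that change, the level, the medium and what was asked. It saw no number of the calculation.

Let us put the reaction on the board as drawn: `[H]/N=[CH:6]\[C:3](=C)C.C[C:1](=O)[NH2:8]>>C=[C:3](C)[C:1](C)=O.[H]/N=[CH:6]\[NH2:8]`. Partner A is `[H]/N=[CH:6]\[C:3](=C)C`, which bears C3 and C6, and partner B is `C[C:1]([NH2:8])=O`, which bears C1 and N8.

We read the drawing atom by atom. C1 is the carbonyl carbon of partner B, and it carries a methyl group, the oxygen and N8. C3 in partner A carries a methylene end, a methyl group and C6. C6 is the imine carbon. On the right of the arrow C1 holds C3 and keeps its oxygen and its methyl group, while C6 holds N8 and keeps its imine nitrogen. C1-C3 forms, N8-C6 forms, C3-C6 breaks and C1-N8 breaks. We have four atoms to keep in view, C1, C3, C6 and N8, and at the transition state the reacting atoms form a ring of four atoms.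

Here is how the forecaster reasoned. The forecaster reasoned that an exchange of this kind would be electronically disfavored. It expected bonding to both old and new partners to be poor at once. It thought N8 would be a poor leaving group from C1. It judged that C3-C6 would be a strong conjugated bond. It argued that the methyl groups would open no easier channel. The forecaster concluded that the process would be anything but facile, and it guessed one figure for the barrier.

The forecaster expected even progress since the breaking and forming bonds should be of comparable strength. It reasoned that no strong driving force would pull the transition state to one side. It guessed a central transition state. It expected C3-C6 to be clearly stretched. It guessed that N8-C6 would be somewhat shorter than that since a carbon-nitrogen bond should be shorter than a carbon-carbon one.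

Now we turn to the calculation and take the height of the climb. The level is ωB97M-V/def2-TZVP//B3LYP-D3(BJ)/def2-SVP in the gas phase and the energies are given in electronic energy, unless something else is named; a barrier is counted from the complex of the two partners. The path runs in one stage. Keeping the structures of the saddle point and of the minima on both sides as B3LYP-D3(BJ)/def2-SVP gave them, the barrier in electronic energy above the complex of the two partners in the gas phase is 92.1 kcal/mol at B3LYP-D3(BJ)/def2-SVP, 92.7 kcal/mol at M06-2X/def2-TZVP and 94.4 kcal/mol at ωB97M-V/def2-TZVP. The blind forecast of 65.0 kcal/mol for the barrier in electronic energy above the complex of the two partners at ωB97M-V/def2-TZVP//B3LYP-D3(BJ)/def2-SVP in the gas phase was 29.4 kcal/mol too low. For the whole exchange we write down an 11.7 kcal/mol reaction energy in electronic energy between the minima at the two ends of the path at ωB97M-V/def2-TZVP//B3LYP-D3(BJ)/def2-SVP in the gas phase.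

Which way does charge travel on the climb? Bond orders are Wiberg bond orders in the IAO basis and charges are IAO charges, at B3LYP-D3(BJ)/def2-SVP. We start from the frontier orbitals of the two partners. The calculation places the HOMO of partner B at -6.8 eV at B3LYP-D3(BJ)/def2-SVP and the LUMO of partner A at -1.3 eV at B3LYP-D3(BJ)/def2-SVP. The gap from the HOMO of partner B to the LUMO of partner A at B3LYP-D3(BJ)/def2-SVP, 5.5 eV, is smaller than the gap from the HOMO of partner A to the LUMO of partner B at B3LYP-D3(BJ)/def2-SVP, 8.0 eV. Partner B has given up 0.24 e of charge at the transition state, and partner A has taken up 0.24 e of charge at the transition state. On the atoms, we look at N8 and C3 in turn. For the nitrogen we have N8 with a charge of -0.48 e at the reactant end of the path and N8 with a charge of -0.29 e at the transition state. For the carbon of the methylene side we have C3 with a charge of 0.00 e at the reactant end of the path and C3 with a charge of -0.09 e at the transition state.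

Now to the ring itself, bond by bond, in the optimised structures. Partner A opens with C3-C6 at 1.48 Å at the reactant end of the path and arrives at C3-C6 at 1.90 Å at the transition state. The forecast of 2.05 Å for C3-C6 was 0.15 Å too long, which counts as a hit. For the bond from N8 to C6 we have N8-C6 at 1.37 Å at the product end of the path and N8-C6 at 1.54 Å at the transition state. The forecast of 1.85 Å for N8-C6 was 0.31 Å too long. The remaining two sides of the ring stand at C1-C3 at 2.09 Å and C1-N8 at 1.58 Å.

How far has each bond come? The bond order of N8-C6 at the transition state, 0.81, is larger than that of C1-C3, 0.34. The bond order of C1-N8 at the transition state, 0.75, is larger than that of C3-C6, 0.51. Set against the full change from one end to the other, C1-C3 has made 34% of its change in bond order at the transition state, and N8-C6 has made 68% of its change in bond order. C3-C6 has made 52% of its change in bond order, and C1-N8 has made 42% of its change in bond order. At the transition state, N8-C6 is further along than C1-C3, and at the transition state, N8-C6 is further along than C1-N8. Bond by bond, the progress is less even than the forecaster expected. On average the four forming and breaking bonds stand at 49% of their change in bond order at the transition state, and the saddle point has a synchronicity of 0.85 at the transition state. The blind forecast that the transition state would be central holds: the transition state is central.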